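How high is the barrier of this step, and which number do I quote when I am handed several?

Start with the drawing, before any energy: `COC[C:4]#[N+:8][S-:2].C/[N:6]=[CH:5]/CC(F)(F)F>>COC[C:4]1=[N:8][S:2][N:6](C)[C@H:5]1CC(F)(F)F`. On the left, C4 carries the methoxymethyl group and is triply bonded to N8, and N8 carries S2 at the end of the chain, with a positive formal charge on N8 and a negative one on S2. In the other partner, N6 carries a methyl group, and C5 carries one hydrogen and a methylene group that bears the trifluoromethyl group. On the right, C4-C5 and S2-N6 are new bonds, C4-N8 drops to a double bond, and C5-N6 drops to a single bond. The product as drawn holds a five-membered ring.

As drawn, from left to right, this step is a 1,3-dipolar cycloaddition of a nitrile sulfide to an imine. This way round is one of two ways in which these two partners could add; calculation alone does not settle which way such partners take in an experiment.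

Keep three questions apart. How high does the saddle point stand? Which height belongs to which kind of energy? From which starting point is the height counted? Several numbers describe one and the same saddle point, and each is correct once its kind of energy, its zero, its level and its medium are named with it.

For what comes next, unless the sentence names something else, read every energy as electronic energy at ωB97M-V/def2-TZVP on geometries from B3LYP-D3(BJ)/def2-SVP in the gas phase and every barrier as measured from the separated molecules. Bare electronic energy comes first, and the calculation finds a 15.6 kcal/mol barrier in electronic energy above the separated molecules at ωB97M-V/def2-TZVP//B3LYP-D3(BJ)/def2-SVP in the gas phase. Zero-point energy comes in next, with a 16.6 kcal/mol barrier in electronic energy with zero-point energy above the separated molecules at ωB97M-V/def2-TZVP//B3LYP-D3(BJ)/def2-SVP in the gas phase.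

The enthalpy of activation is the enthalpy difference between the transition state and the starting point, each taken as its electronic energy plus its zero-point energy and thermal energy. For this step, the enthalpy figure is a 16.2 kcal/mol barrier in enthalpy above the separated molecules at ωB97M-V/def2-TZVP//B3LYP-D3(BJ)/def2-SVP in the gas phase.

Free energy is the next kind, and here the step shows a 29.7 kcal/mol barrier in free energy (harmonic, 1 atm) above the separated molecules at ωB97M-V/def2-TZVP//B3LYP-D3(BJ)/def2-SVP in the gas phase. With the low modes treated after Grimme, the figure is a 30.7 kcal/mol barrier in free energy (low modes after Grimme, 1 atm) above the separated molecules at ωB97M-V/def2-TZVP//B3LYP-D3(BJ)/def2-SVP in the gas phase. Now change the standard state: the harmonic treatment arrives at a 27.8 kcal/mol barrier in free energy (harmonic, 1 M) above the separated molecules at ωB97M-V/def2-TZVP//B3LYP-D3(BJ)/def2-SVP in the gas phase, and the Grimme treatment at a 28.8 kcal/mol barrier in free energy (low modes after Grimme, 1 M) above the separated molecules at ωB97M-V/def2-TZVP//B3LYP-D3(BJ)/def2-SVP in the gas phase.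

From where is the count taken? Up to now every barrier began at the separated molecules. The two partners also form a complex at the reactant end of the path, and that minimum serves as a starting point of its own, with a 21.9 kcal/mol barrier in electronic energy above the complex of the two partners at ωB97M-V/def2-TZVP//B3LYP-D3(BJ)/def2-SVP in the gas phase. In free energy, the same zero gives a 23.8 kcal/mol barrier in free energy (low modes after Grimme, 1 M) above the complex of the two partners at ωB97M-V/def2-TZVP//B3LYP-D3(BJ)/def2-SVP in the gas phase.

And where does the step lead? The path ends with a reaction energy of -32.4 kcal/mol in electronic energy between the minima at the two ends of the path at ωB97M-V/def2-TZVP//B3LYP-D3(BJ)/def2-SVP in the gas phase. It also shows a reaction energy of -21.6 kcal/mol in electronic energy between the minima at the two ends of the path at B3LYP-D3(BJ)/def2-SVP in the gas phase.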